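Methyl groups are all that sit beside the reacting atoms in `C[CH:5]=[O:4].C[C:9](C)=[CH2:2]>>C[CH:5]1[O:4][CH2:2][C:9]1(C)C`: one on the carbonyl carbon C5 of the aldehyde, which also bears a hydrogen, and two on the alkene carbon C9, whose partner C2 is a methylene end with two hydrogens. In this step, as in every member of its class, a carbon-carbon bond forms, a carbon-oxygen bond forms, a carbon-carbon double bond becomes a single bond and a carbon-oxygen double bond becomes a single bond; the members are steps that start from two molecules, all from a public data set and recomputed here. In the steps of one class the same bonds change and the same ones share an atom; the members have at most 10 non-hydrogen atoms. One molecule is an aldehyde with two carbons, the other a branched alkene with four carbons. The aldehyde offers its double bond between C5 and O4, and the alkene offers its double bond between C9 and C2. C9-C5 forms between the carbon with the two methyl groups and the carbonyl carbon, and C2-O4 forms between the methylene end and the carbonyl oxygen. In the same step C9-C2 drops to a single bond and C5-O4 drops to a single bond. The product `C[CH:5]1[O:4][CH2:2][C:9]1(C)C` is an oxetane, a saturated ring of four atoms, one of them oxygen. In that ring O4 bears two carbons, C2 and C5; C5 bears a methyl group and a hydrogen; C9 bears two methyl groups and no hydrogen; C2 bears two hydrogens. On geometries from B3LYP-D3(BJ)/def2-SVP throughout: electronic energies in the gas phase, with barriers from the separated molecules. The barrier of this step: 58.9 kcal/mol at B3LYP-D3(BJ)/def2-SVP; 60.4 kcal/mol at ωB97M-V/def2-TZVP; the move, +1.5 kcal/mol. For that change the class's median is +1.0 kcal/mol over 193 steps computed alike; eight of ten lie between -0.5 kcal/mol and +3.1 kcal/mol; this step lies inside that span. The class's median move, +1.0 kcal/mol, is smaller than the allowance, so it is the allowance that counts; for a next step computed alike expect the barrier at ωB97M-V/def2-TZVP within 2.1 kcal/mol of its barrier at B3LYP-D3(BJ)/def2-SVP plus the class's median: eight of ten or more of the counted steps lay inside. Taken as it is, this step's barrier at B3LYP-D3(BJ)/def2-SVP misses the one at ωB97M-V/def2-TZVP by 1.5 kcal/mol; once the median is added the distance is 0.5 kcal/mol (the sum: 59.9 kcal/mol): within the allowance. The 193 steps counted include this step.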